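Which groups sit on the reacting atoms in `Br[C:1]([CH:2]=[CH2:6])=[CH2:9].C/[N:3]=[CH:4]/c1cc(F)cc(F)c1>>C[N:3]1[CH2:9][C:1](Br)=[CH:2][CH2:6][C@H:4]1c1cc(F)cc(F)c1`? Bromine sits on C1, the carbon between the methylene end C9 and C2, and C2 carries the other methylene end, C6. In the other partner a methyl group sits on N3 and a difluorophenyl ring sits on C4.

Which bonds change? C6-C4 forms and C9-N3 forms. The ring that closes has six members: N3, C9, C1, C2, C6 and C4. C2-C1 rises to a double bond. C6-C2 drops to a single bond, C1-C9 drops to a single bond and C4-N3 drops to a single bond. The step drawn here, read from left to right, is a hetero-Diels-Alder reaction of a diene with a heterodienophile.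

How high should the barrier be, judged from the structures alone? The forecaster reasoned that the neutral, unactivated imine would be only a modest acceptor. It expected the bromine to do little for the donor strength of the diene. A barrier above that of an all-carbon diene with a simple alkene was therefore expected.

What should the step release? The forecaster expected the change of two pi bonds into two sigma bonds to be strongly downhill. It reasoned that the strong carbon-nitrogen pi bond and the lost aryl conjugation would temper that release.

How high is the climb in the calculation? Energies are given in electronic energy at ωB97M-V/def2-TZVP//B3LYP-D3(BJ)/def2-SVP in the gas phase and a barrier is counted from the separated molecules, unless something else is named. The climb comes out as a 21.6 kcal/mol barrier at ωB97M-V/def2-TZVP//B3LYP-D3(BJ)/def2-SVP in the gas phase, in electronic energy, above the separated molecules. The blind forecast of 27.0 kcal/mol for the barrier in electronic energy above the separated molecules at ωB97M-V/def2-TZVP//B3LYP-D3(BJ)/def2-SVP in the gas phase was 5.4 kcal/mol too high.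

What happens to that figure as the kind of energy changes? The zero-point correction brings a 23.4 kcal/mol barrier at ωB97M-V/def2-TZVP//B3LYP-D3(BJ)/def2-SVP in the gas phase, in electronic energy with zero-point energy, above the separated molecules. Next stands a 22.8 kcal/mol barrier at ωB97M-V/def2-TZVP//B3LYP-D3(BJ)/def2-SVP in the gas phase, in enthalpy, above the separated molecules. The free energy of activation is the free-energy difference between the saddle point and the starting state, the quantity that enters the rate constant of a step. The calculation has a 36.8 kcal/mol barrier at ωB97M-V/def2-TZVP//B3LYP-D3(BJ)/def2-SVP in the gas phase, in free energy (harmonic, 1 atm), above the separated molecules. Treating the low modes separately gives a 37.9 kcal/mol barrier at ωB97M-V/def2-TZVP//B3LYP-D3(BJ)/def2-SVP in the gas phase, in free energy (low modes after Grimme, 1 atm), above the separated molecules. Changing the standard state gives a 35.0 kcal/mol barrier at ωB97M-V/def2-TZVP//B3LYP-D3(BJ)/def2-SVP in the gas phase, in free energy (harmonic, 1 M), above the separated molecules. Both changes at once give a 36.0 kcal/mol barrier at ωB97M-V/def2-TZVP//B3LYP-D3(BJ)/def2-SVP in the gas phase, in free energy (low modes after Grimme, 1 M), above the separated molecules.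

From where is the climb counted? The two partners can first form a complex, and the same saddle point then stands at a 24.3 kcal/mol barrier at ωB97M-V/def2-TZVP//B3LYP-D3(BJ)/def2-SVP in the gas phase, in electronic energy, above the complex of the two partners. The free-energy count from that complex gives a 29.3 kcal/mol barrier at ωB97M-V/def2-TZVP//B3LYP-D3(BJ)/def2-SVP in the gas phase, in free energy (harmonic, 1 atm), above the complex of the two partners. Counted from the complex of the two partners the barrier in electronic energy at B3LYP-D3(BJ)/def2-SVP in the gas phase is 4.0 kcal/mol higher than counted from the separated molecules. Keep basis-set superposition in mind: with a double-zeta basis, partners that sit close use each other's basis functions, so the complex and the saddle point both come out a few kcal/mol too low relative to the separated molecules.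

Where does the step lead? The path has a reaction energy of -25.7 kcal/mol at ωB97M-V/def2-TZVP//B3LYP-D3(BJ)/def2-SVP in the gas phase, in electronic energy, between the minima at the two ends of the path. The same path also has a reaction energy of -23.6 kcal/mol at B3LYP-D3(BJ)/def2-SVP in the gas phase, in electronic energy, between the minima at the two ends of the path. The step has a reaction energy of -33.5 kcal/mol at ωB97M-V/def2-TZVP//B3LYP-D3(BJ)/def2-SVP in the gas phase, in electronic energy, between the separate, relaxed molecules of the two sides. The blind forecast of -28.0 kcal/mol for the reaction energy in electronic energy between the separate, relaxed molecules of the two sides at ωB97M-V/def2-TZVP//B3LYP-D3(BJ)/def2-SVP in the gas phase was 5.5 kcal/mol too high.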